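In `C[C@@H:7]1[C:1](=O)[O:3][CH2:2]1>>C[CH:7]=[C:1]=O.[O:3]=[CH2:2]`, C7-C2 and O3-C1 break, and C7-C1 and C2-O3 each rise to a double bond. The class of this step gathers steps that start from one molecule, drawn from two public data sets and recomputed at one level, in each of which, as here, a carbon-carbon bond breaks, a carbon-oxygen bond breaks, a carbon-carbon single bond becomes a double bond and a carbon-oxygen single bond becomes a double bond. The sorting looks at the changing bonds and at which of them share an atom, at nothing beyond in the molecule; the members hold up to 9 non-hydrogen atoms.

What is the starting molecule? It is `C[C@H:7]1[CH2:2][O:3][C:1]1=O`, a cyclic ester whose ring runs from C1 through O3, C2 and C7 and back to C1.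

What sits at the reacting atoms? C1 is the carbonyl carbon of the ester group and bears the carbonyl oxygen. C2 is a methylene carbon. C7 bears a methyl group and one hydrogen, and it is the one stereocentre of the molecule. O3 bears nothing beyond its two ring bonds.

How are the reacting atoms arranged at the saddle point? There they form a ring of four atoms.

What comes out of the step? The ester ring is gone, and two separate molecules stand in its place. One is methylketene, `C[CH:7]=[C:1]=O`, where C1 carries two double bonds, one to C7 and one to its oxygen, and C7 has ceased to be a stereocentre. The other is formaldehyde, `[O:3]=[CH2:2]`, where C2 is a methylene end double-bonded to O3.

The two barriers are taken from the minimum at the reactant end of the path; one level serves throughout, B3LYP-D3(BJ)/def2-SVP in the gas phase, for geometries and harmonic frequencies too; in this class one molecule passes through the saddle point. A barrier with zero-point energy is the electronic barrier plus the change in the energy that vibrations retain at absolute zero. In electronic energy the barrier is 56.5 kcal/mol, with zero-point energy 52.8 kcal/mol: this step's correction comes to -3.7 kcal/mol. 90 of this class's steps give a median correction of -3.1 kcal/mol; their middle four fifths span -4.0 kcal/mol to -2.4 kcal/mol; the step told here lies inside that range. With only the electronic barrier of a further step in hand: take off 3.1 kcal/mol, keep 0.9 kcal/mol as margin; at least four of five counted steps lay inside. Tried on this step: 56.5 kcal/mol with 3.1 kcal/mol taken off comes to 53.4 kcal/mol; the calculation gives 52.8 kcal/mol: 0.6 kcal/mol off, inside the margin.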